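`CCC(=O)[C:1]1=[C:2](c2ccccc2)[CH2:3][C:4](=[O:6])[CH2:9]1>>CCC(=O)[C:1]([C:2](c1ccccc1)=[CH2:3])=[CH2:9].[C-:4]#[O+:6]`

`FC(F)(F)[C:1]1=[C:2](c2ccccc2)[CH2:3][C:4](=[O:6])[CH2:9]1>>[O+:6]#[C-:4].FC(F)(F)[C:1]([C:2](c1ccccc1)=[CH2:3])=[CH2:9]`

Each of the two reactions drawn here, read from left to right, is a cheletropic loss of carbon monoxide from a cyclic ketone to a diene.

In the propanoyl member and the trifluoromethyl member alike, the reactant is a five-membered cyclic ketone whose ring holds one carbon-carbon double bond, and a phenyl group stands on one carbon of that double bond. Going round the ring, C1 is double-bonded to C2; C2 carries the phenyl group and is joined to the methylene carbon C3; C3 is joined to the carbonyl carbon C4, which bears O6; and C4 is joined to the second methylene carbon C9, which is joined back to C1. Two bonds break in both reactions: C3-C4 and C9-C4, the two ring bonds of the carbonyl carbon. Between atoms that are apart in the reactant, no bond forms. In the diene, C3-C2 and C1-C9 are double bonds, and C2-C1 is a single bond. C4 and O6 leave as carbon monoxide, with C4-O6 rising from a double to a triple bond, and the other four ring carbons make up an open-chain diene with methylene ends at C3 and C9. The one group that differs stands on C1: a propanoyl group, attached through its carbonyl carbon, in the propanoyl member, and a trifluoromethyl group in the trifluoromethyl member. C1 belongs to neither breaking bond; it is bonded directly to C9, an atom that loses its bond to C4. In the diene, the varied group stands on the inner carbon C1, beside the phenyl-bearing C2.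

A gap is called only where it is larger than 1.0 kcal/mol; every barrier below is computed at B3LYP-D3(BJ)/def2-SVP in the gas phase; both members' barriers are counted from the reactant at its lowest located minimum; each structure is optimised at B3LYP-D3(BJ)/def2-SVP, and the harmonic frequencies are computed on it at the same level; to get the zero-point-corrected energy, the harmonic vibrations' zero-point energy is added to the electronic energy.

The propanoyl member's barrier stands at 53.5 kcal/mol and the trifluoromethyl member's at 55.6 kcal/mol in electronic energy; the propanoyl member's is the lower by 2.1 kcal/mol.

For the propanoyl member the barrier in the zero-point-corrected energy is 51.3 kcal/mol, for the trifluoromethyl member it is 53.2 kcal/mol: the two lie 1.9 kcal/mol apart, and the propanoyl member has the lower barrier.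

The propanoyl member's barrier moves by -2.2 kcal/mol from electronic energy to the zero-point-corrected energy, the trifluoromethyl member's by -2.4 kcal/mol; taken as the trifluoromethyl member's barrier less the propanoyl member's, the gap is +2.1 kcal/mol in electronic energy and +1.9 kcal/mol in the zero-point-corrected energy, a move of 0.2 kcal/mol.

With 320 pairs of 264 reactions of this class counted, a single barrier moves by a median of 2.6 kcal/mol, the gap of a pair by a median of 0.1 kcal/mol, signs left aside; eight of ten gaps keep within 0.2 kcal/mol; of the 131 pairs whose gap is called in electronic energy, the order is kept in the zero-point-corrected energy by 125, turned round by none and too close to call for 6; the count holds this pair too.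

For a further pair of this class, the estimate of the gap in the zero-point-corrected energy is the gap in electronic energy, to within 0.2 kcal/mol in eight cases of ten; against a gap's 0.1 kcal/mol, a barrier's own median move is 2.6 kcal/mol: twice as much or more; these numbers are on the change of the kind of energy alone, not on how true the harmonic treatment is.

Here the gap moves by 0.2 kcal/mol and so lies within the 0.2 kcal/mol that eight of ten keep; the pair's order holds: the propanoyl member has the lower barrier in electronic energy and in the zero-point-corrected energy.

How often such an estimate holds was counted on some computed cases of the class; for further cases it may hold less often.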